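`O=[N+]([O-])c1ccc([C:7](=[O:5])[CH2:1][SiH3:8])cc1`

The reacting atoms sit at one end of the molecule. A silyl group, with Si8 at its centre, stands on the methylene carbon C1. Next to C1 lies the carbonyl carbon C7, which bears O5 and a benzene ring, and a nitro group stands on that ring para to C7. The reaction as drawn is `O=[N+]([O-])c1ccc([C:7](=[O:5])[CH2:1][SiH3:8])cc1>>O=[N+]([O-])c1ccc([C:7]([O:5][SiH3:8])=[CH2:1])cc1`. As drawn, from left to right, this step is a 1,3-shift of a silyl group from carbon to oxygen. Reading across the arrow, the Si8-O5 bond forms and the Si8-C1 bond breaks. In the drawn product, C1-C7 rises to a double bond and C7-O5 drops to a single bond, while the ring and its nitro group stay as they are.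

The saddle point and the minima on both sides were optimised at B3LYP-D3(BJ)/def2-SVP, and each further level is a single point on those geometries. How high is the barrier of this step, and what is its reaction energy? What does each further level give for these two quantities, and how large is the shift in the barrier?

Here the level is B3LYP-D3(BJ)/def2-SVP in the gas phase, energies are told in electronic energy and a barrier is measured from the reactant at its lowest located minimum, save where something else is named. For the silyl group on its way from C1 to O5, the calculation finds a barrier that comes to 31.2 kcal/mol above the reactant at its lowest located minimum, in electronic energy at B3LYP-D3(BJ)/def2-SVP in the gas phase. The two ends of the step are separated by a -6.0 kcal/mol reaction energy between the reactant and the product, each at its lowest located minimum, in electronic energy at B3LYP-D3(BJ)/def2-SVP in the gas phase.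

The next level keeps the basis set of the geometry's level and changes the method. Single points at ωB97X-D/def2-SVP give the step a barrier that comes to 32.7 kcal/mol above the reactant at its lowest located minimum, in electronic energy at ωB97X-D/def2-SVP//B3LYP-D3(BJ)/def2-SVP in the gas phase. For the two ends, the same single points yield a -3.2 kcal/mol reaction energy between the reactant and the product, each at its lowest located minimum, in electronic energy at ωB97X-D/def2-SVP//B3LYP-D3(BJ)/def2-SVP in the gas phase. Set against B3LYP-D3(BJ)/def2-SVP, ωB97X-D/def2-SVP//B3LYP-D3(BJ)/def2-SVP raises the barrier, counted from the reactant at its lowest located minimum, by 1.5 kcal/mol; both barriers are in electronic energy in the gas phase.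

A further method, now with a different basis set as well, completes the series. The saddle point then carries a barrier that comes to 27.6 kcal/mol above the reactant at its lowest located minimum, in electronic energy at ωB97M-V/def2-TZVP//B3LYP-D3(BJ)/def2-SVP in the gas phase. Between the two ends stands a -7.9 kcal/mol reaction energy between the reactant and the product, each at its lowest located minimum, in electronic energy at ωB97M-V/def2-TZVP//B3LYP-D3(BJ)/def2-SVP in the gas phase. Set against B3LYP-D3(BJ)/def2-SVP, ωB97M-V/def2-TZVP//B3LYP-D3(BJ)/def2-SVP lowers the barrier, counted from the reactant at its lowest located minimum, by 3.6 kcal/mol; both barriers are in electronic energy in the gas phase.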